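`COC[C@H:6]([C:8](C)=[O:7])[Si:9](C)(C)C`

I start at C6. It carries a hydrogen, a methoxymethyl group and a trimethylsilyl silicon, Si9. Next to it stands C8, a carbonyl carbon with a methyl group and a double bond to O7. That makes the reactant a ketone with silicon on the carbon beside the carbonyl: `COC[C@H:6]([C:8](C)=[O:7])[Si:9](C)(C)C`. Silicon sits on C6, oxygen sits on C8, and those two carbons are neighbours. I commit to the obvious move. Si9 travels from C6 to O7 inside one molecule, and I write it down: `COC[C@H:6]([C:8](C)=[O:7])[Si:9](C)(C)C>>COC/[CH:6]=[C:8](\C)[O:7][Si:9](C)(C)C`. One bond breaks, Si9-C6. One bond forms, Si9-O7. C6-C8 rises to a double bond. C8-O7 drops to a single bond. The product is a silyl enol ether.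

Now the fork. I check the second drawn reaction: `COC[C@@H:6]([C:8](C)=[O:7])[Si:9](C)(C)C>>COC/[CH:6]=[C:8](/C)[O:7][Si:9](C)(C)C`. The same four bonds change there. Its reactant has the opposite configuration at C6: `COC[C@@H:6]([C:8](C)=[O:7])[Si:9](C)(C)C`. The two drawn reactants are mirror images, and either enantiomer can take either path. The two paths go by the names of their alkenes. In the E-alkene, `COC/[CH:6]=[C:8](\C)[O:7][Si:9](C)(C)C`, the methoxymethyl group on C6 and the methyl on C8 stand on one side of the double bond, with O7 across from the chain. In the Z-alkene, `COC/[CH:6]=[C:8](/C)[O:7][Si:9](C)(C)C`, the methoxymethyl group and O7 share a side, and the methyl stands across. That is the whole difference I can read off the drawings.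

Before any energy comes the view from the structures alone. The forecaster reasoned that on the E-alkene path the methoxymethyl group would press on the methyl of C8 as the double bond developed. On the Z-alkene path the chain would lie on the side of O7, and the forecaster reasoned that this side would offer more room. The forecaster thought that the ether oxygen of the chain could reach back to the migrating silicon on the Z-alkene path and offer a weak contact. The forecaster thought that the chain on the E-alkene path would point away and give nothing. The forecaster expected that the Z-alkene path would have the lower barrier. The forecaster guessed a size for that gap as well.

Energies enter here: energies are given in electronic energy at ωB97M-V/def2-TZVP//B3LYP-D3(BJ)/def2-SVP in the gas phase, unless something else is named, and a barrier is counted from the reactant at its lowest located minimum. The ordering of the two barriers: the blind forecast that the Z-alkene path would have the lower barrier does not hold: the barrier in electronic energy above the reactant at its lowest located minimum at ωB97M-V/def2-TZVP//B3LYP-D3(BJ)/def2-SVP in the gas phase on the E-alkene path, 30.4 kcal/mol, is lower than that on the Z-alkene path, 33.0 kcal/mol. The blind forecast of 2.0 kcal/mol for the gap by which the Z-alkene path would lie below the other, both barriers taken in electronic energy above the reactant at its lowest located minimum at ωB97M-V/def2-TZVP//B3LYP-D3(BJ)/def2-SVP in the gas phase, came out 4.6 kcal/mol too large.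

I put the two saddle points side by side: the barrier in electronic energy above the reactant at its lowest located minimum at ωB97M-V/def2-TZVP//B3LYP-D3(BJ)/def2-SVP in the gas phase of the Z-alkene path lies 2.6 kcal/mol above that of the E-alkene path. I commit to the verdict for this pair: the E-alkene path is favoured over the Z-alkene path, of the paths computed.

Next I look inside the two transition states. I need one convention before I speak of bond change: by bond order is meant the Wiberg bond order in the IAO basis, by charge the IAO charge, at B3LYP-D3(BJ)/def2-SVP. Where does each saddle point stand between reactant and product? The transition state is central in both paths. Then the two bonds at silicon. I take Si9-C6 against Si9-O7 on the E-alkene path: Si9-C6 and Si9-O7 are about equally far along at the E-alkene transition state. I ask the same of the Z-alkene path: Si9-C6 and Si9-O7 are about equally far along at the Z-alkene transition state. Now I line up the bond progress, the charges on Si9, C6 and O7, and the synchronicity. The two paths are about the same in the mean share of their change in bond order that the two forming and breaking bonds have made, the charge on Si9, the charge on C6, the charge on O7 and the synchronicity, all at the transition state.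

I turn to the product side, the two silyl enol ethers. The reaction energy in electronic energy between the separate, relaxed molecules of the two sides at ωB97M-V/def2-TZVP//B3LYP-D3(BJ)/def2-SVP in the gas phase on the Z-alkene path, -9.3 kcal/mol, is lower than that on the E-alkene path, -8.2 kcal/mol.

One last look at the two barriers, in a second set of energies. The barrier in electronic energy above the reactant at its lowest located minimum at B3LYP-D3(BJ)/def2-SVP in the gas phase on the E-alkene path, 33.7 kcal/mol, is lower than that on the Z-alkene path, 37.0 kcal/mol.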